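`FC(F)(F)[C:1]([CH:6]=[CH2:2])=[CH2:9].O=[N+]([O-])[CH:7]=[CH2:8]>>O=[N+]([O-])[C@@H:7]1[CH2:2][CH:6]=[C:1](C(F)(F)F)[CH2:9][CH2:8]1`

`C[C:1]([CH:6]=[CH2:2])=[CH2:9].O=[N+]([O-])[CH:7]=[CH2:8]>>C[C:1]1=[CH:6][CH2:2][C@H:7]([N+](=O)[O-])[CH2:8][CH2:9]1`

The two reactions shown share their class: either one, taken from left to right as drawn, is a Diels-Alder reaction.

Notes to self, same in both: the trifluoromethyl member and the methyl member share one left-hand partner, `O=[N+]([O-])[CH:7]=[CH2:8]`, with a nitro group on C7 and a double bond C7-C8 ending in the methylene carbon C8. The other left-hand molecule is an open chain of four carbons, C9, C1, C6, C2, with double bonds C1-C9 and C2-C6: `FC(F)(F)[C:1]([CH:6]=[CH2:2])=[CH2:9]` in the trifluoromethyl member, `C[C:1]([CH:6]=[CH2:2])=[CH2:9]` in the methyl member. The right-hand side of each is one molecule with a ring of six carbons: `O=[N+]([O-])[C@@H:7]1[CH2:2][CH:6]=[C:1](C(F)(F)F)[CH2:9][CH2:8]1` for the trifluoromethyl member, `C[C:1]1=[CH:6][CH2:2][C@H:7]([N+](=O)[O-])[CH2:8][CH2:9]1` for the methyl member. New on the right are two bonds: C2-C7 forms and C9-C8 forms, and that closes the ring. Gone are the double bonds C1-C9, C2-C6 and C7-C8: each drops to a single bond. C6-C1 rises to a double bond, the one double bond in the ring. The one thing changed between the members is the group on C1: trifluoromethyl in one, methyl in the other. On the left it sits directly on C1, an atom whose bonds change. On the right it is on C1 again, now a ring carbon in that double bond, one atom from the new bond at C9.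

The same structures, those optimised at B3LYP-D3(BJ)/def2-SVP, are used at both levels; only the level changes; the reaction energies stay electronic and in the gas phase; which member has the lower, that is the more negative, reaction energy is said only for differences above 1.0 kcal/mol; a reaction energy is, for both members, the difference between the separate, relaxed molecules of the two sides, left-hand side subtracted from right-hand side.

At M06-2X/def2-TZVP the reaction energy of the trifluoromethyl member is -51.5 kcal/mol and that of the methyl member -49.7 kcal/mol, so that the trifluoromethyl member lies 1.8 kcal/mol lower.

Taken at ωB97M-V/def2-TZVP, the reaction energy is -53.3 kcal/mol in the trifluoromethyl member's case and -51.3 kcal/mol in the methyl member's, so that the trifluoromethyl member lies 2.0 kcal/mol lower.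

Run the methyl member's reaction forwards and the trifluoromethyl member's backwards, on paper: the energy of that exchange is the methyl member's reaction energy less the trifluoromethyl member's.

On going from M06-2X/def2-TZVP to ωB97M-V/def2-TZVP the reaction energy of the trifluoromethyl member shifts by -1.8 kcal/mol, the one of the methyl member by -1.6 kcal/mol; that takes the difference from +1.8 kcal/mol to +2.0 kcal/mol: a change of 0.2 kcal/mol.

For 3,579 pairs from 3,823 reactions of the class, by size, reaction energies shift by 2.6 kcal/mol in the median and differences change by 0.2 kcal/mol; eight in ten differences change by no more than 0.4 kcal/mol; a lower member can be named at M06-2X/def2-TZVP in 2,149 pairs: at ωB97M-V/def2-TZVP the same member is lower in 2,058, the other in none, and the call is too close in 91; this pair is part of that count.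

In the case of one more pair from this class, carry the difference at M06-2X/def2-TZVP over unchanged; eight times out of ten the difference at ωB97M-V/def2-TZVP lies within 0.4 kcal/mol of that; the lower member stays the lower in 2,058 of 2,149 pairs that can be ranked; the 0.2 kcal/mol of a difference compares with 2.6 kcal/mol for a reaction energy on its own: at least double; whether either level is right in itself, these counts do not say.

For this pair the rule is off by 0.2 kcal/mol, a miss within the 0.4 kcal/mol that covers eight pairs in ten; and the trifluoromethyl member keeps the lower reaction energy from M06-2X/def2-TZVP to ωB97M-V/def2-TZVP.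

How often such an estimate holds was counted on some computed cases of the class; for further cases it may hold less often.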